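The bonds at stake in `C[CH:4]([OH:7])[C:6](N)(O)[O:5]O>>C[CH:4]([O:5]O)[C:6](N)(O)[OH:7]` are C6-O7 and C4-O5, which form, and C6-O5 and C4-O7, which break. In this step, as in every member of its class, two carbon-oxygen bonds form and two carbon-oxygen bonds break; the members are steps that start from one molecule, all from two public data sets and recomputed here. The class takes in which changing bonds share an atom and leaves out all else in a structure; in size the members go up to 9 non-hydrogen atoms. The reactant is a chain of three carbon atoms with a methyl group at one end. The middle carbon, C4, carries that methyl group, one hydrogen and the hydroxyl group of O7. C6, at the other end of the chain, has no hydrogen: its four bonds go to C4, to the nitrogen of an amino group, to the oxygen of a hydroxyl group and to O5. O5 is the inner oxygen of a hydroperoxy group, bonded to C6 and to a second oxygen that carries a hydrogen. O7 is bonded to C4 and to a hydrogen. C4 and C6 are joined by a single bond, and O5 and O7 stand on these two neighbouring carbons. At the saddle point, C4, C6, O5 and O7 form a ring of four atoms. The new bonds place the hydroperoxy group on C4 and the hydroxyl group of O7 on C6, which now bears two hydroxyl groups and the amino group. Electronic energies in the gas phase, barriers from the minimum at the reactant end of the path; both levels on geometries from B3LYP-D3(BJ)/def2-SVP. This step's barrier is 69.3 kcal/mol at B3LYP/def2-SVP and 69.2 kcal/mol at B3LYP-D3(BJ)/def2-SVP: it moves by -0.1 kcal/mol. Among the 127 steps of its class computed alike the median move is -0.3 kcal/mol; between -0.6 kcal/mol and 0.0 kcal/mol lie eight of ten: this step lies inside that span. A small median move, -0.3 kcal/mol: the allowance is what to mind; for a next step of this class computed alike, add the class's median to its barrier at B3LYP/def2-SVP and allow 0.3 kcal/mol either way for the barrier at B3LYP-D3(BJ)/def2-SVP: the sum lay that near in eight of ten or more of the steps counted. Taken as it is, this step's barrier at B3LYP/def2-SVP misses the one at B3LYP-D3(BJ)/def2-SVP by 0.1 kcal/mol; adding the median gives 69.0 kcal/mol and leaves 0.2 kcal/mol: within the allowance; on this step the median added makes the miss larger, not smaller. The 127 steps counted include this step.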